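The bonds to be made in `COC(=O)[C:7]1=[CH:4]C[CH:6]=[CH:8]1.FC(F)[CH:9]=[O:3]>>COC(=O)[C:7]1=[CH:8][C@@H:6]2C[C@H:4]1[O:3][C@H:9]2C(F)F` are C6-C9 and C4-O3. No bond is drawn as broken outright. Instead, C7-C4, C6-C8 and C9-O3 each drop to a single bond, and C8-C7 rises to a double bond. The five-membered ring of the diene carries the ester group on C7, and C4 and C6 are the two carbons that take up new bonds. Its partner brings C9, which bears the difluoromethyl group, and O3, doubly bonded to C9. C6 is joined to C9 and C4 to O3, so a bridge of C9 and O3 spans the ring in the product, and the remaining ring double bond lies between C7 and C8. At the transition state the reacting atoms form a ring of six atoms, and the arrangement is exo, with difluoromethyl as the reference group.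

The step drawn here, read from left to right, is a hetero-Diels-Alder reaction of a diene with a heterodienophile.

How high does the saddle point lie? How far does that figure move when the same structures are taken to other levels of theory? And what does a continuum solvent do to it? A barrier is a number only once its reference is named. Unless the sentence names something else, read every energy as electronic energy at ωB97M-V/def2-TZVP on geometries from B3LYP-D3(BJ)/def2-SVP in the gas phase and every barrier as measured from the separated molecules. The climb to the saddle point comes out as a barrier of 14.4 kcal/mol above the separated molecules, in electronic energy at ωB97M-V/def2-TZVP//B3LYP-D3(BJ)/def2-SVP in the gas phase.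

The structures now stay fixed, and only the evaluation of their energy changes. Keeping the structures of the saddle point and of the minima on both sides as B3LYP-D3(BJ)/def2-SVP gave them, the barrier in electronic energy above the separated molecules in the gas phase is 9.5 kcal/mol at B3LYP-D3(BJ)/def2-SVP, 10.7 kcal/mol at PBE0-D3(BJ)/def2-TZVP, 12.3 kcal/mol at ωB97X-D/def2-SVP, 17.1 kcal/mol at ωB97X-D/def2-TZVP and 14.4 kcal/mol at ωB97M-V/def2-TZVP. Three of these values also appear as shifts from the level that supplied the geometries. Set against B3LYP-D3(BJ)/def2-SVP, PBE0-D3(BJ)/def2-TZVP//B3LYP-D3(BJ)/def2-SVP raises the barrier, counted from the separated molecules, by 1.2 kcal/mol; both barriers are in electronic energy in the gas phase. Next, set against B3LYP-D3(BJ)/def2-SVP, ωB97X-D/def2-SVP//B3LYP-D3(BJ)/def2-SVP raises the barrier, counted from the separated molecules, by 2.8 kcal/mol; both barriers are in electronic energy in the gas phase. In the third comparison, set against B3LYP-D3(BJ)/def2-SVP, ωB97X-D/def2-TZVP//B3LYP-D3(BJ)/def2-SVP raises the barrier, counted from the separated molecules, by 7.6 kcal/mol; both barriers are in electronic energy in the gas phase.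

Does the surrounding medium move the height of the saddle point? For one solvent, going from the gas phase to a conductor-like polarizable continuum model of acetonitrile at B3LYP-D3(BJ)/def2-SVP, in electronic energy, moves the barrier, counted from the separated molecules, by 0.5 kcal/mol: the two values count as about the same, and going from the gas phase to the SMD (solvation model based on density) continuum model of acetonitrile at B3LYP-D3(BJ)/def2-SVP, in electronic energy, moves the barrier, counted from the separated molecules, by 1.0 kcal/mol: the two values count as about the same. For the other, going from the gas phase to a conductor-like polarizable continuum model of toluene at B3LYP-D3(BJ)/def2-SVP, in electronic energy, moves the barrier, counted from the separated molecules, by 0.3 kcal/mol: the two values count as about the same, and going from the gas phase to the SMD (solvation model based on density) continuum model of toluene at B3LYP-D3(BJ)/def2-SVP, in electronic energy, moves the barrier, counted from the separated molecules, by 1.0 kcal/mol: the two values count as about the same.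

There remains the question of where the step leads. The step carries a reaction energy of -9.7 kcal/mol between the minima at the two ends of the path, in electronic energy at B3LYP-D3(BJ)/def2-SVP in the gas phase. It shows a reaction energy of -13.7 kcal/mol between the minima at the two ends of the path, in electronic energy at ωB97M-V/def2-TZVP//B3LYP-D3(BJ)/def2-SVP in the gas phase.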